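`C/[C:1]([N:6]=[N+:2]=[N-:7])=[N:3]\c1ccco1`

Let's start with what is drawn on the board. C1 carries a methyl group, and it also carries the azide chain through N6, which runs on to N2 and ends at N7. C1 is double-bonded to N3, and N3 holds a furan ring. The step as drawn is `C/[C:1]([N:6]=[N+:2]=[N-:7])=[N:3]\c1ccco1>>C[c:1]1[n:6][n:2][n:7][n:3]1-c1ccco1`. In the product, N3-N7 is a new bond that closes a ring through C1, N6 and N2, while the methyl group stays on C1 and the furan ring stays on N3. The ring of the product has five members, four nitrogens and one carbon. As drawn, from left to right, this step is an azide-tetrazole ring closure.

We optimise the saddle point and the minima on both sides at B3LYP-D3(BJ)/def2-SVP in the gas phase. Every other level on our board is a single point on those structures. How high is the barrier to this closure? How far does that number differ from one level to another? And what do we write down for the reaction energy at each level?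

Let's fix our convention: unless something else is named, an energy here is an electronic energy at B3LYP-D3(BJ)/def2-SVP in the gas phase, and a barrier is counted from the minimum at the reactant end of the path. The ring closure faces a barrier in electronic energy above the minimum at the reactant end of the path at B3LYP-D3(BJ)/def2-SVP in the gas phase that comes to 16.4 kcal/mol. Our first single point gives a barrier in electronic energy above the minimum at the reactant end of the path at B3LYP/def2-SVP//B3LYP-D3(BJ)/def2-SVP in the gas phase that comes to 17.2 kcal/mol. Beneath it we write a barrier in electronic energy above the minimum at the reactant end of the path at PBE0-D3(BJ)/def2-SVP//B3LYP-D3(BJ)/def2-SVP in the gas phase that comes to 16.7 kcal/mol. The third line on the board carries a barrier in electronic energy above the minimum at the reactant end of the path at B3LYP-D3(BJ)/6-31G(d)//B3LYP-D3(BJ)/def2-SVP in the gas phase that comes to 14.0 kcal/mol. For the closure of N3-N7 we then add a barrier in electronic energy above the minimum at the reactant end of the path at M06-2X/6-311+G(d,p)//B3LYP-D3(BJ)/def2-SVP in the gas phase that comes to 18.1 kcal/mol.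

Now the reaction energies, in the order we have been using. We start from the product and the azide on the geometry's own level, with a -5.6 kcal/mol reaction energy in electronic energy between the minima at the two ends of the path at B3LYP-D3(BJ)/def2-SVP in the gas phase. Our first single point gives a -4.9 kcal/mol reaction energy in electronic energy between the minima at the two ends of the path at B3LYP/def2-SVP//B3LYP-D3(BJ)/def2-SVP in the gas phase. Beneath it stands a -10.3 kcal/mol reaction energy in electronic energy between the minima at the two ends of the path at PBE0-D3(BJ)/def2-SVP//B3LYP-D3(BJ)/def2-SVP in the gas phase. The third line carries a -8.9 kcal/mol reaction energy in electronic energy between the minima at the two ends of the path at B3LYP-D3(BJ)/6-31G(d)//B3LYP-D3(BJ)/def2-SVP in the gas phase. The board closes this column with a -11.1 kcal/mol reaction energy in electronic energy between the minima at the two ends of the path at M06-2X/6-311+G(d,p)//B3LYP-D3(BJ)/def2-SVP in the gas phase.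

Now we return to the barriers and set each single point against the level of the geometry, line by line. For our first line, going from B3LYP-D3(BJ)/def2-SVP to B3LYP/def2-SVP//B3LYP-D3(BJ)/def2-SVP, in electronic energy in the gas phase, moves the barrier, counted from the minimum at the reactant end of the path, by 0.8 kcal/mol, which counts as about the same. On the second line, going from B3LYP-D3(BJ)/def2-SVP to PBE0-D3(BJ)/def2-SVP//B3LYP-D3(BJ)/def2-SVP, in electronic energy in the gas phase, moves the barrier, counted from the minimum at the reactant end of the path, by 0.3 kcal/mol, which counts as about the same. Turning to the third line, going from B3LYP-D3(BJ)/def2-SVP to B3LYP-D3(BJ)/6-31G(d)//B3LYP-D3(BJ)/def2-SVP, in electronic energy in the gas phase, lowers the barrier, counted from the minimum at the reactant end of the path, by 2.4 kcal/mol. And for the last line on the board, going from B3LYP-D3(BJ)/def2-SVP to M06-2X/6-311+G(d,p)//B3LYP-D3(BJ)/def2-SVP, in electronic energy in the gas phase, raises the barrier, counted from the minimum at the reactant end of the path, by 1.7 kcal/mol.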